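In `O=[S@@:3]1[CH2:4][CH:9]=[CH:1][CH2:7][O:8]1>>O=[S:3]=[O:8].[CH2:4]=[CH:9][CH:1]=[CH2:7]`, the bonds that have to break are C4-S3 and C7-O8. As drawn, from left to right, this step is a retro-hetero-Diels-Alder loss of sulfur dioxide from a sultine to a diene. The reactant `O=[S@@:3]1[CH2:4][CH:9]=[CH:1][CH2:7][O:8]1` is a six-membered ring running S3, C4, C9, C1, C7, O8 and back to S3. Sulfur S3 carries an unlabelled oxygen by a double bond outside the ring, and it is drawn as a defined stereocentre. C4 and C7 are both methylene carbons, C4 bonded to sulfur and C7 to oxygen, while C9 and C1 are the two ring carbons of the double bond, each bearing one hydrogen. On the product side stand two separate molecules, and each of their bonds joins atoms already bonded in the reactant. Sulfur dioxide `O=[S:3]=[O:8]` holds S3, O8 and the unlabelled oxygen; O8-S3 rises to a double bond. Butadiene `[CH2:4]=[CH:9][CH:1]=[CH2:7]` holds the four carbons: C4-C9 and C1-C7 each rise to a double bond, and C9-C1 drops to a single bond. Electronic energies in the gas phase are used throughout; the geometries come from B3LYP-D3(BJ)/def2-SVP and stay the same at both levels; a reaction energy is the difference between the separate, relaxed molecules of the two sides. At B3LYP/def2-SVP this step's reaction energy is 8.2 kcal/mol; at B3LYP-D3(BJ)/def2-SVP it is 14.4 kcal/mol: a shift of +6.2 kcal/mol. Among the 326 steps counted for this class, shifts run from +6.0 kcal/mol to +8.9 kcal/mol in eight cases of ten, with a median of +7.7 kcal/mol; this step, one of those counted, lies inside that span. For a further step of this class, add 7.7 kcal/mol to the value at B3LYP/def2-SVP, and the result estimates that step's reaction energy at B3LYP-D3(BJ)/def2-SVP, allowing 1.7 kcal/mol, as far as that span reaches from the median; such a margin covers the move from one level to the other and says nothing of the error left at the second. On this step: 8.2 kcal/mol plus 7.7 kcal/mol gives 15.9 kcal/mol, against 14.4 kcal/mol at B3LYP-D3(BJ)/def2-SVP; the two values lie 1.5 kcal/mol apart, inside the margin. The def2-SVP basis is too small for the bonds of oxidised sulfur. With the geometries unchanged, a better level, ωB97M-V/def2-TZVP, gives this step a reaction energy of +8.8 kcal/mol.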